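In `[CH2:7]=[N+:2]=[N-:4].C/[N:3]=[CH:8]/CC(F)F>>C[N:3]1[N:4]=[N:2][CH2:7][C@H:8]1CC(F)F` I have to make two bonds: C7-C8 forms and N4-N3 forms. Nothing breaks outright. C7-N2 drops to a single bond, and C8-N3 drops to a single bond. In the drawn product, C7, N2, N4, N3 and C8 make a ring of five.

One partner is `C=[N+]=[N-]` in both reactions. The other is `C/[N:3]=[CH:8]/CC(F)F` or `C/[N:3]=[CH:8]/CC(F)(F)F`. That is the one change: a difluoromethyl group in one, a trifluoromethyl group in the other. It stands on the methylene attached to C8. That group is on no atom that gains a bond. The methylene lies between it and C8.

What does the change do to the barrier? Does it reach the new bonds? Does it reach the charge on N3? I start with the barrier. The level is ωB97M-V/def2-TZVP//B3LYP-D3(BJ)/def2-SVP in the gas phase and the energies are given in electronic energy, unless something else is named; a barrier is counted from the separated molecules. From the trifluoromethyl member to the difluoromethyl member the barrier in electronic energy above the separated molecules at ωB97M-V/def2-TZVP//B3LYP-D3(BJ)/def2-SVP in the gas phase goes down by 2.6 kcal/mol, from 19.7 kcal/mol to 17.1 kcal/mol.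

Now I look inside the two transition states. Bond orders are Wiberg bond orders in the IAO basis and charges are IAO charges, at B3LYP-D3(BJ)/def2-SVP. The group hangs off C8 through the methylene. I take C7-C8 now. How long is it in each member? The calculation has a C7-C8 distance of 2.05 Å at the transition state of the difluoromethyl member, against a C7-C8 distance of 2.08 Å at the transition state of the trifluoromethyl member.

Then N4-N3, the other new bond. The optimised structures have an N4-N3 distance of 2.24 Å at the transition state of the difluoromethyl member, against an N4-N3 distance of 2.21 Å at the transition state of the trifluoromethyl member. Which new bond has come further in the difluoromethyl member? At the transition state of the difluoromethyl member, C7-C8 is further along than N4-N3. Where on the path do these saddle points sit? The transition state is early in both members.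

Next I turn to N3. It carries the methyl group and receives N4. What charge does it hold? The charge on N3 at the transition state of the trifluoromethyl member, -0.31 e, is more positive than that at the transition state of the difluoromethyl member, -0.34 e. And the other reacting atoms? The two members are about the same in the charge on C7, the charge on N4 and the charge on C8, all at the transition state.

Where does each step end? The ring `CN1N=NC[C@H]1CC(F)F` comes with a reaction energy for the difluoromethyl member of -27.6 kcal/mol in electronic energy between the separate, relaxed molecules of the two sides at ωB97M-V/def2-TZVP//B3LYP-D3(BJ)/def2-SVP in the gas phase. The ring `CN1N=NC[C@@H]1CC(F)(F)F` comes with a reaction energy for the trifluoromethyl member of -28.6 kcal/mol in electronic energy between the separate, relaxed molecules of the two sides at ωB97M-V/def2-TZVP//B3LYP-D3(BJ)/def2-SVP in the gas phase.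

I go back to the barrier for a last check. The barrier in electronic energy above the separated molecules at B3LYP-D3(BJ)/def2-SVP in the gas phase for the trifluoromethyl member, 16.5 kcal/mol, is higher than that for the difluoromethyl member, 13.3 kcal/mol.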